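What does it cost to make the one new carbon-carbon bond in this step? Let us put the reaction on the board: `C(c1cc(Cl)c(N2C[C@@H]([CH:9]C2)C)nc1)(Nc1scc(-c2c(F)c(ccc2)C(F)(F)F)n1)=O.N#C[CH:5]=[CH2:1]>>n1c(-c2cccc(c2F)C(F)(F)F)csc1NC(=O)c1cc(Cl)c(nc1)N1C[C@H](C)[C@@H:9]([CH2:1][CH:5]C#N)C1`. The step is an addition of a carbon radical to an alkene bearing an acceptor group.

Look at the substrate. It has a five-membered ring containing one nitrogen, and that nitrogen carries a pyridine ring with a chlorine on it. C9 is a ring carbon with one hydrogen and the unpaired electron. One of its neighbours bears the methyl group; the other is a methylene group joined to the ring nitrogen. Now the acrylonitrile: C1 is its methylene end, and C5 carries the cyano group.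

The bond that forms is C9-C1. C1-C5, a double bond in the acrylonitrile, turns into a single bond in the product, where C5 bears the unpaired electron.

So we have two questions about the geometry. How close are C9 and C1 at the transition state? And how far has C1-C5 stretched there? The computed structure has C9-C1 of length 2.34 Å at the saddle and a C1-C5 distance of 1.35 Å at the transition state. Beside these we set a C1-C5 distance of 1.33 Å in the path's first minimum. Next come a C1-C5 distance of 1.49 Å at the product end of the path and a C9-C1 distance of 1.54 Å at the path's product end.

Now for the energies: numbers mean gas-phase electronic energy, counted from the partners' complex. The neural network potential OrbMol v2 produced the structures and energies. How high is the climb to this transition state? The computation shows a barrier that comes to 6.1 kcal/mol. And where does the step finish, with the unpaired electron on C5? For that we have a reaction energy of -27.7 kcal/mol from one end of the path to the other. The start is one located arrangement of the partners, in one conformer, which need not be the lowest. The potential was trained to match ωB97M-V with def2-TZVPD.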